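`[H]/[N:6]=[C:5](C)\N=[C:3](\C)[CH:8](C)[NH2:2]`

Methyl groups sit on C3, C5 and C8 in the reactant of the step `[H]/[N:6]=[C:5](C)\N=[C:3](\C)[CH:8](C)[NH2:2]>>[H]/[N:2]=[CH:8]\C.C[C:5]1([NH2:6])N=[C:3]1C`. The steps of its class are taken from two public data sets and computed anew: those in which the same pattern of bonds between the same elements forms, breaks and changes in order. The reactant is an open chain. At one end, C5 carries a double bond to N6, which bears one hydrogen, and a single bond to an unlabelled bridging nitrogen. That bridging nitrogen carries a double bond to C3. Besides its methyl group, C3 bears C8, a saturated carbon with one hydrogen, a methyl group and the amino nitrogen N2. N2 carries two hydrogens, and one of them is H2. The chain therefore holds two carbon-nitrogen double bonds on either side of the bridging nitrogen, with a primary amine at its other end. In the step, H2 passes from N2 to N6: N2-H2 breaks and N6-H2 forms. C8-C3 breaks, which divides the chain into two molecules. C3-C5 forms between the two carbons that flank the bridging nitrogen. C8-N2 rises to a double bond, and C5-N6 drops to a single bond. At the saddle point the reacting atoms form a ring of six atoms: C3, C5, N6, H2, N2 and C8. One product is the small imine `[H]/[N:2]=[CH:8]\C`, in which C8 keeps its hydrogen and methyl group and N2 bears one hydrogen. The other, `C[C:3]1=N[C:5]1(C)[NH2:6]`, holds a new three-membered ring of C3, C5 and the bridging nitrogen. The double bond between C3 and that nitrogen lies in the ring, and C5 bears a methyl group and an amino group, made up of N6 with two hydrogens, the former H2 among them. Geometries from B3LYP-D3(BJ)/def2-SVP; on them electronic energies in the gas phase, barriers from the minimum at the reactant end of the path. +0.4 kcal/mol: by so much this step's barrier moves from M06-2X/def2-TZVP, 79.5 kcal/mol, to ωB97M-V/def2-TZVP, 79.9 kcal/mol. For that change the class's median is +0.7 kcal/mol over 42 steps computed alike; eight of ten lie between -0.6 kcal/mol and +1.6 kcal/mol; this step lies inside that span. In eight of ten or more of these steps the class's median, added to the barrier at M06-2X/def2-TZVP, gave the barrier at ωB97M-V/def2-TZVP to within 1.3 kcal/mol: on a next step of the class computed alike allow for that much. This step's own sum, 80.2 kcal/mol, misses its barrier at ωB97M-V/def2-TZVP by 0.3 kcal/mol: within the allowance; without the median added the miss is 0.4 kcal/mol; this step is one of the 42 steps counted.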